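`[N-:2]=[N+:4]=[O:8].CNC(=O)[CH:1]=[CH2:7]>>CNC(=O)[C@@H:1]1[N:2]=[N:4][O:8][CH2:7]1`

`[N-:2]=[N+:4]=[O:8].C1CC1[CH:1]=[CH2:7]>>C1CC1[C@@H:1]1[N:2]=[N:4][O:8][CH2:7]1`

Read from left to right, both reactions drawn here are of one class: each is a 1,3-dipolar cycloaddition of nitrous oxide to an alkene.

What stays the same in both: nitrous oxide is the open three-atom chain N2, N4, O8, with the formal plus charge on N4 and the formal minus charge on N2, and the alkene partner has its double bond between C1 and the methylene end C7. Two bonds form, O8-C7 and N2-C1, so each end of the chain ends up on one alkene carbon. No bond breaks outright: C7-C1 drops to a single bond, and O8-N4 drops to a single bond. The one change is the group on C1, an atom that takes up a new bond. In the methylcarbamoyl member that group is a carbonyl carbon joined to a nitrogen that carries one methyl; in the cyclopropyl member it is a three-membered carbon ring joined through one ring carbon. Each product is a five-membered ring of C1, N2, N4, O8 and C7, with a double bond between N2 and N4 and the changed group still on C1.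

The geometries come from B3LYP-D3(BJ)/def2-SVP for both kinds of energy, the harmonic frequencies from the same level; the two barriers have the same kind of zero: the separated molecules; the level B3LYP-D3(BJ)/def2-SVP and the gas phase apply to every barrier here; a gap is called only where it is larger than 1.0 kcal/mol; a free energy here means 298.15 K and an ideal gas at 1 atm for every molecule; at the saddle point the two molecules move as one: of two molecules' translation and rotation only one molecule's is left, and the free energy counts that loss where the electronic energy does not.

In electronic energy one finds a barrier of 22.3 kcal/mol for the methylcarbamoyl member and of 24.8 kcal/mol for the cyclopropyl member: the two lie 2.5 kcal/mol apart, and the methylcarbamoyl member has the lower barrier.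

In free energy the calculation gives 34.1 kcal/mol for the methylcarbamoyl member and 36.5 kcal/mol for the cyclopropyl member, a gap of 2.4 kcal/mol with the methylcarbamoyl member as the lower.

Going from electronic energy to free energy, the barrier of the methylcarbamoyl member moves by +11.8 kcal/mol, that of the cyclopropyl member by +11.7 kcal/mol; taken as the cyclopropyl member's barrier less the methylcarbamoyl member's, the gap is +2.5 kcal/mol in electronic energy and +2.4 kcal/mol in free energy, a move of 0.1 kcal/mol.

For the 107 pairs counted in this class, which 124 reactions make up, 12.0 kcal/mol is the median size of a barrier's move and 0.3 kcal/mol that of a gap's; eight of ten gaps move by 0.7 kcal/mol or less; of the 56 pairs whose gap is called in electronic energy, the order in free energy is the same in 50, the reverse in none and too close to call in 6; this pair is one of those counted.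

Should a further pair of this class come up, the gap in electronic energy carries over to free energy as it is, within 0.7 kcal/mol in eight cases of ten; a single barrier is another matter: its median move, 12.0 kcal/mol, is at least twice the gap's, 0.3 kcal/mol; none of these numbers says how accurate the harmonic treatment is.

Here the gap moves by 0.1 kcal/mol, which is within the allowance of 0.7 kcal/mol; the order of the two holds, with the methylcarbamoyl member the lower in electronic energy as in free energy.

How often such an estimate holds was counted on some computed cases of the class; for further cases it may hold less often.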